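The question is which bonds change in the step `CO[C:8]1=[C:3](C)[CH2:7]O[CH2:1]1>>CO[c:8]1[c:3](C)[cH:7]o[cH:1]1.[H][H]`, where its transition state lies and how high its barrier stands.

The reactant `CO[C:8]1=[C:3](C)[CH2:7]O[CH2:1]1` is a five-membered ring with one oxygen in it. A methoxy group sits on C8 and a methyl group on C3, and C8 and C3 are the two ends of the ring double bond. Neither of the carbons that give up a hydrogen carries such a group: C1, next to C8, and C7, next to C3, are both methylene carbons, each bonded to the ring oxygen, so the ring oxygen stands between them. C1 holds H1 and C7 holds H7. H7-C7 breaks, C1-H1 breaks, and H7-H1 forms, which gives dihydrogen `[H][H]` beside the ring `CO[c:8]1[cH:1]o[cH:7][c:3]1C`. Drawn with alternating bonds, that ring shows further changes: C7-C3 rises to a double bond, C8-C1 rises to a double bond, and C3-C8 drops to a single bond. The methoxy group and the methyl group stay where they are on C8 and C3. As drawn, from left to right, this step is a loss of dihydrogen from a five-membered ring (a 1,4-elimination across the ring).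

Now to the path. The level is B3LYP-D3(BJ)/def2-SVP in the gas phase and the energies are given in electronic energy, unless something else is named; a barrier is counted from the minimum at the reactant end of the path. The bond orders are of Wiberg's kind, in the IAO basis. The atoms to watch are H7 and H1, which sit on C7 and C1: 1% into the stretch of the path in which the bonds change, the electronic energy at B3LYP-D3(BJ)/def2-SVP in the gas phase stands at 22.3 kcal/mol above the minimum at the reactant end of the path; H7-H1 is 1.67 Å long (bond order 0.04), H7-C7 is 1.17 Å long (0.87), C1-H1 is 1.17 Å long (0.87).

Where on this stretch does the transition state lie? The transition state comes at 37% of the stretch of the path in which the bonds change. Judged by how far the bond changes have come at the transition state, 48% on average (under 40% early, over 60% late), the transition state is central; the per cent of the stretch says where it lies on the way, which is another measure. The three bonds to read there are H7-H1, H7-C7 and C1-H1: 37% into the stretch of the path in which the bonds change, the electronic energy at B3LYP-D3(BJ)/def2-SVP in the gas phase stands at 51.7 kcal/mol above the minimum at the reactant end of the path; H7-H1 is 1.06 Å long (bond order 0.43), H7-C7 is 1.51 Å long (0.46), C1-H1 is 1.51 Å long (0.46).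

How high is that saddle point above the reactant? The calculation gives a barrier in electronic energy above the minimum at the reactant end of the path at B3LYP-D3(BJ)/def2-SVP in the gas phase that comes to 51.7 kcal/mol. Beside it stands a barrier in electronic energy above the minimum at the reactant end of the path at ωB97M-V/def2-TZVP//B3LYP-D3(BJ)/def2-SVP in the gas phase that comes to 54.8 kcal/mol.

Do H7-C7 and C1-H1 change together, or one after the other? Along the path C1-H1 and H7-C7 change together. How do these two compare at the transition state? C1-H1 and H7-C7 are about equally far along at the transition state.

The same three bonds, H7-H1, H7-C7 and C1-H1, are the ones to read again: 96% into the stretch of the path in which the bonds change, the electronic energy at B3LYP-D3(BJ)/def2-SVP in the gas phase stands at 25.5 kcal/mol above the minimum at the reactant end of the path; H7-H1 is 0.77 Å long (bond order 0.93), H7-C7 is 2.11 Å long (0.05), C1-H1 is 2.11 Å long (0.05). At 96% of that stretch the path is not yet at its end: the energy there lies 12.4 kcal/mol above the minimum at the product end of the path. The step has a 13.1 kcal/mol reaction energy in electronic energy between the minima at the two ends of the path at B3LYP-D3(BJ)/def2-SVP in the gas phase.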